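The reactant `C[C:7](=O)[C:1]1(C)[CH:6](O)[CH:5]1N` is a three-membered ring of C1, C5 and C6. C1 carries a methyl group and the acetyl group, whose carbonyl carbon is C7. C5 carries an amino group and C6 a hydroxyl group. The product `C[C:7](=O)[CH:5](N)/[C:1](C)=[CH:6]/O` is an open chain in which C7 is bonded to C5.

Which bonds have to change? Setting the two drawings side by side, C5-C6 breaks, C7-C1 breaks and C5-C7 forms. C1-C6 rises to a double bond, with the hydroxyl group on one of its carbons and the methyl group on the other. The reacting atoms C1, C5, C6 and C7 form a ring of four atoms at the transition state.

What would one expect from the structures alone? The forecaster reasoned that the amino group would support positive character on its ring carbon as the ring bond stretches. It reasoned that this should make the loosening of the ring bond the cheaper of the two breaking motions. The forecaster therefore expected the ring bond to be further along than the detachment of the acetyl group at the transition state. It pictured a ring bond stretched a long distance, and it pictured an acetyl bond to the old carbon only moderately stretched. For the energy, the forecaster argued that a neutral molecule stretching a ring bond and partly detaching an acyl group at once should pay for it, and it thought that opening the small ring should help the balance between the two sides.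

How long are the changing bonds at the saddle point? The calculation gives lengths of 1.80 Å for C5-C6 and 1.62 Å for C7-C1 and 1.62 Å for C5-C7 at the transition state. On the ring bond: the forecast of 2.15 Å for C5-C6 came out 0.35 Å too long. On the old bond of the acetyl carbon: the forecast of 1.85 Å for C7-C1 came out 0.23 Å too long. For the two bonds of the acetyl carbon, the calculation finds that C7-C1 at the transition state, 1.62 Å, and C5-C7, 1.62 Å, are about the same.

How far has each bond come? A word on the measure is needed here: bond orders are Wiberg bond orders in the IAO basis and charges are IAO charges, at B3LYP-D3(BJ)/def2-SVP on the data set's geometries. By that measure C5-C6 has made 37% of its change in bond order at the transition state, and C7-C1 has made 22% of its change in bond order. For the new bond, C5-C7 has made 82% of its change in bond order. The calculation finds that at the transition state, C5-C7 is further along than C5-C6, and that C5-C7 is further along than C7-C1 at the transition state. On the two breaking bonds: the blind forecast that C5-C6 would be further along than C7-C1 at the transition state has the numbers leaning in its favour: they put C5-C6 ahead, though not by enough on every measure for a firm call. The bond between the two remaining ring carbons appears as C1-C6 with a bond order of 1.22 at the transition state.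

Does positive charge gather on the carbon that bears the amino group? The calculation shows C5 with a charge of 0.01 e and C7 with a charge of 0.30 e.

Where does the saddle point stand between the two sides? The calculation finds that on average the three forming and breaking bonds stand at 47% of their change in bond order, and the saddle point is central.

How high is the barrier? On the convention: what follows is electronic energy at B3LYP-D3/TZVP in the gas phase wherever nothing else is named, with each barrier counted from the reactant as the data set optimised it on its own. The RGD1 data set reports no path followed from this saddle point at a DFT level; it assigned the saddle point to this reaction with a trained classifier; the energies, at B3LYP-D3/TZVP, are the set's own, and the bond orders and charges are ours, at B3LYP-D3(BJ)/def2-SVP on the set's geometries. The data set lists this step in the opposite direction: the side told here as the reactant is the one that it lists as the product, and the barrier told here is counted from the data set's own energies of the saddle point and of that side. The calculation gives a barrier in electronic energy at B3LYP-D3/TZVP in the gas phase (above the reactant as the data set optimised it on its own) that comes to 69.5 kcal/mol. On the height: the blind forecast of 40.0 kcal/mol for the barrier in electronic energy at B3LYP-D3/TZVP in the gas phase (above the reactant as the data set optimised it on its own) came out 29.5 kcal/mol too low.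

How do the two sides compare? The calculation gives a reaction energy of -8.3 kcal/mol in electronic energy at B3LYP-D3/TZVP in the gas phase (between the molecules of the two sides, each as the data set optimised it on its own). For the way back it gives a reverse barrier of 77.7 kcal/mol in electronic energy at B3LYP-D3/TZVP in the gas phase (above the product as the data set optimised it on its own).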